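`COC(OC)/[CH:2]=[S+:1]/[O-:3].FC(F)(F)[C:4]#[CH:9]`

Five atoms make up the ring in which the bonds change: C2, S1, O3, C4, C9, and back to C2. Three of them come from one molecule and two from the other.

The three-atom unit sits in `COC(OC)/[CH:2]=[S+:1]/[O-:3]`. C2 is double-bonded to S1, S1 carries the formal plus charge, and S1 is single-bonded to O3, which carries the formal minus charge. C2 has one hydrogen and one further substituent, a carbon bearing one hydrogen and two methoxy groups. As drawn, that substituent is trans to O3 across the C2-S1 double bond.

The two-atom unit is the triple bond between C4 and C9 in `FC(F)(F)[C:4]#[CH:9]`. C4 carries the trifluoromethyl group and C9 carries a hydrogen, so the two ends of the triple bond differ.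

The whole change as drawn: `COC(OC)/[CH:2]=[S+:1]/[O-:3].FC(F)(F)[C:4]#[CH:9]>>COC(OC)[C@H:2]1[S:1][O:3][C:4](C(F)(F)F)=[CH:9]1`. Two bonds form, C2-C9 and O3-C4, so the carbon end of the three-atom unit meets the hydrogen-bearing carbon, and its oxygen end meets the carbon with the trifluoromethyl group. In the same step, C2-S1 drops to a single bond and C9-C4 drops to a double bond. S1-O3 is drawn as a single bond on both sides.

The product is `COC(OC)[C@H:2]1[S:1][O:3][C:4](C(F)(F)F)=[CH:9]1`, a neutral five-membered ring with S1 and O3 side by side. C2 is now a ring carbon with four single bonds: to S1, to C9, to its hydrogen and to the carbon with the two methoxy groups. It is drawn as a stereocentre. C9 keeps its hydrogen and is double-bonded to C4. The two methoxy groups stay on their carbon outside the ring, and the trifluoromethyl group sits on the ring carbon next to O3.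

A card of this reaction's class is counted over 44 reactions that we have computed ourselves, each with a path that joins its two ends; each is, as drawn, a 1,3-dipolar cycloaddition of a sulfine (a thiocarbonyl oxide) to an alkyne; all of them are computed here along the path that bonds the substituted carbon of the alkyne to the oxygen end of the dipole, and vary in the group trans to the oxygen on the thiocarbonyl S-oxide's hydrogen-bearing carbon and in the group on the triple bond. A barrier counts from the separated molecules; all energies are electronic, at ωB97M-V/def2-TZVP//B3LYP-D3(BJ)/def2-SVP in the gas phase. The card's barriers have a median of 17.9 kcal/mol; eight of ten lie between 15.9 kcal/mol and 20.4 kcal/mol. Tried on its own members, each left out in turn, the median of the others misses the calculated barrier by 1.3 kcal/mol on the mean; 75% of these estimates lie within two kcal/mol. For this reaction the estimate, the median of the other members, is 18.0 kcal/mol. Its calculated barrier is 16.7 kcal/mol. That lies inside the span of the card's middle eight tenths. At 1.3 kcal/mol too high, the estimate's miss is about as large as the card's mean error of 1.3 kcal/mol. At the saddle point, C2-C9: between 2.06 Å and 2.24 Å in eight of ten of the card's reactions, 2.09 Å by the card's estimate, 2.18 Å in the calculation; O3-C4: between 2.13 Å and 2.42 Å in eight of ten of the card's reactions, 2.36 Å by the card's estimate, 2.20 Å in the calculation. As judged by how far its bonds have changed, the saddle point is early.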